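`C[Si:7](C)(C)[CH2:6][C:4](c1ccc(C#N)cc1)=[O:2]`

Start with what is on the page. C4 is a ketone carbon: it holds a double bond to O2, a benzene ring on one side and a methylene group, C6, on the other. The ring carries a cyano group. C6 holds two hydrogens and is also bonded to Si7, and Si7 carries three methyl groups, making that end a trimethylsilyl group. Si7 is bonded to C6, C6 to C4 and C4 to O2, so a chain of four atoms runs from the silicon to the oxygen.

Here is the reaction as drawn: `C[Si:7](C)(C)[CH2:6][C:4](c1ccc(C#N)cc1)=[O:2]>>C[Si:7](C)(C)[O:2][C:4](c1ccc(C#N)cc1)=[CH2:6]`.

On the left the silicon sits on carbon; on the right it sits on oxygen. Everything else keeps its connections: the methyl groups stay on Si7, the ring stays on C4, the cyano group stays on the ring, and the two hydrogens stay on C6. So no proton has to move, and the whole job is the transfer of one silyl group. The product, `[CH2:6]=[C:4]([O:2][Si:7](C)(C)C)c1ccc(C#N)cc1`, is a silyl enol ether: C4 now carries C6 as a methylene end through a double bond, and O2 is a singly bonded oxygen between C4 and Si7. The bookkeeping is short: one bond to silicon is lost, another is made, and the double bond trades places within the carbon-carbon-oxygen unit. What a chemist holding this ketone asks next is how high the barrier to that silicon transfer is.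

Energies are electronic, at B3LYP-D3(BJ)/def2-SVP; the barrier is counted from the minimum at the reactant end of the path; each number in a solvent rests on single points at the gas-phase geometries and is set against the gas phase; 0.5 kcal/mol or less counts as about the same. The calculation gives the transfer of Si7 from C6 to O2 a barrier of 34.0 kcal/mol in the gas phase. The cyano group stands on the ring carbon opposite the one bonded to C4. For acetonitrile, the conductor-like model raises the barrier by 1.7 kcal/mol; SMD raises it by 1.5 kcal/mol. Si7 carries three methyl groups in both drawn structures. For toluene, the conductor-like model raises the barrier by 0.9 kcal/mol; SMD raises it by 0.7 kcal/mol. C4 keeps its ring in both drawn structures. In the conductor-like model the barrier comes out 0.8 kcal/mol higher in acetonitrile than in toluene. Charges are IAO charges. The labelled atoms are Si7, the silicon; C6, the methylene carbon of the reactant; C4, the ketone carbon; and O2, the ketone oxygen: Si7-O2 forms, Si7-C6 breaks, C6-C4 rises to a double bond and C4-O2 drops to a single bond. Signs aside, the labelled atoms bear about as much charge at the transition state as at the reactant end of the path. Take 100 steps computed alike whose labelled atoms bear about as much charge, signs aside, at the transition state: acetonitrile in the conductor-like model lowers the barrier in 46 of them, leaves it about the same in 36 and raises it in 18; this step is among the 18 with the higher barrier; in SMD acetonitrile raises this step's barrier.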